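`CC/[CH:6]=[N+:5](/C)[O-:4].FC(F)(F)[CH:7]=[CH2:2]>>CC[C@H:6]1[N:5](C)[O:4][CH2:2][C@H:7]1C(F)(F)F`

`CC/[CH:6]=[N+:5](/C)[O-:4].C[CH:7]=[CH2:2]>>CC[C@@H:6]1[N:5](C)[O:4][CH2:2][C@@H:7]1C`

Read from left to right, both reactions drawn here are of one class: each is a 1,3-dipolar cycloaddition of a nitrone to an alkene.

The trifluoromethyl member and the methyl member start from one and the same nitrone, `CC/[CH:6]=[N+:5](/C)[O-:4]`: C6 carries an ethyl group and a hydrogen and is double-bonded to N5, N5 carries a methyl group and a formal positive charge, and O4 carries a formal negative charge. The partner in each case is an alkene with the double bond C7-C2, in which C2 is the unsubstituted methylene end. Two new bonds form in each reaction: C6-C7 and O4-C2. No bond is drawn as breaking outright; C6-N5 drops to a single bond, and C7-C2 drops to a single bond. The reactions differ in one group, the substituent on C7: the trifluoromethyl member has a trifluoromethyl group there, in `[CH2:2]=[CH:7]C(F)(F)F`, and the methyl member a methyl group, in `[CH2:2]=[CH:7]C`. C7 is one end of the new C6-C7 bond, so the changed group sits directly on a reacting atom. Each product is a neutral saturated five-membered ring of O4, N5, C6, C7 and C2, with the ethyl group on C6, the methyl group on N5 and the varied group on C7: `CC[C@@H]1[C@H](C(F)(F)F)CON1C` and `CC[C@H]1[C@@H](C)CON1C`.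

For either member a barrier is the height above the separated molecules; the barriers are given in electronic energy, all of them at B3LYP-D3(BJ)/def2-SVP; at 1.0 kcal/mol or less a gap counts as too close to call; one set of geometries, from the gas phase, serves both media. Each member's transition state is the exo one; the endo paths are not compared here. The trifluoromethyl member comes to a barrier of 6.6 kcal/mol in the gas phase, the methyl member to one of 12.7 kcal/mol, a gap of 6.1 kcal/mol with the trifluoromethyl member as the lower. The barriers in a conductor-like polarizable continuum model of toluene are 8.1 kcal/mol for the trifluoromethyl member and 14.2 kcal/mol for the methyl member, a gap of 6.1 kcal/mol with the trifluoromethyl member as the lower. The trifluoromethyl member's barrier moves by +1.5 kcal/mol from the gas phase to the conductor-like model of toluene, the methyl member's by +1.5 kcal/mol; the gap, the methyl member's barrier less the trifluoromethyl member's, stays at +6.1 kcal/mol: unchanged to the tenth. Across 348 counted pairs of 443 reactions in this class, 1.7 kcal/mol is the median size of a barrier's move and 0.3 kcal/mol that of a gap's; eight of ten gaps move by 0.5 kcal/mol or less; the order that is called in the gas phase, in 252 pairs, stands in the conductor-like model of toluene in 236, is turned round in none and is too close to call in 16; this pair is one of those counted. For a further pair of this class, take the gap in the gas phase as the estimate of the gap in the conductor-like model of toluene, usually to within 0.5 kcal/mol; the barriers themselves move at least twice as far: 1.7 kcal/mol in the median against 0.3 kcal/mol; none of these numbers says how accurate the continuum model is. For this pair the gap's move is 0.0 kcal/mol: within the 0.5 kcal/mol that covers eight cases of ten; and the order stands: the lower barrier is the trifluoromethyl member's in the gas phase and in the conductor-like model of toluene.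

How often such an estimate holds was counted on some computed cases of the class; for further cases it may hold less often.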